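I put myself in the forecaster's seat and look at `C/[CH:9]=[CH:8]/[O:2][C:1](N)=[O:3]` alone. The forecaster thought at once of a thermal elimination through a ring. I check the drawing. The reacting atoms are C9, H9, O3, C1, O2 and C8, so the ring has six members. O3 is the carbonyl oxygen of the carbamate group. H9 sits on C9, the alkene carbon that also bears the methyl group. O2 links C8 to C1.

What must change? O3-H9 forms. C9-H9 breaks. C8-O2 breaks. The products are `C#CC` and `NC(=O)O`. That is all the drawing tells me. I commit to it and move on.

Now the forecaster's reasoning on the barrier. The forecaster argued that a hydrogen on an alkene carbon would be held tightly. It reasoned that the new pi bond of an alkyne would pay back only weakly. The forecaster thought that the bond from the alkene carbon to oxygen should be stabilised by the oxygen lone pair, and that this would be given up. On the other side, the forecaster held that the amino group should make the carbonyl oxygen basic enough to help the hydrogen across. It expected the departing acid to be a reasonably stable fragment. From this balance it guessed a barrier above that of a plain ester elimination.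

Next, the geometry. The forecaster pictured the hydrogen roughly midway between carbon and oxygen, and it expected both bonds to hydrogen to be stretched accordingly. For the look of the saddle point the guess was central.

Now I turn to the calculation. I start with the path itself: the path has a single stage. At the saddle point the calculation gives lengths of 1.13 Å for O3-H9 and 1.49 Å for C9-H9 and 1.91 Å for C8-O2 at the transition state. For reference, it gives C9-H9 at 1.09 Å at the reactant end of the path and C8-O2 at 1.38 Å. The acid holds O3-H9 at 0.98 Å at the product end of the path.

How far has each bond gone? I need a convention here: the bond orders are of Wiberg's kind, in the IAO basis and the charges are IAO charges, at B3LYP-D3(BJ)/def2-SVP. By that count, O3-H9 has covered 63% of the way to its product bond order at the transition state. Likewise, C9-H9 has covered 66% of the way to its product bond order. For the hydrogen's two bonds, at the transition state, C9-H9 and O3-H9 are about equally far along. Then the bond to the leaving group: C8-O2 has covered 62% of the way to its product bond order at the transition state. Over the set, on average the three forming and breaking bonds stand at 64% of their change in bond order. The calculation also gives a synchronicity of 0.98 at the transition state.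

What does the hydrogen carry while it crosses? The calculation starts from H9 with a charge of 0.17 e at the reactant end of the path and arrives at H9 with a charge of 0.30 e at the transition state. For the leaving oxygen it gives O2 with a charge of -0.33 e at the reactant end of the path and then O2 with a charge of -0.47 e at the transition state.

Now the energy. The convention comes before any figure: barriers are counted from the minimum at the reactant end of the path; unless something else is named they are given in electronic energy, in the gas phase, at ωB97M-V/def2-TZVP//B3LYP-D3(BJ)/def2-SVP. The calculation gives a barrier of 55.6 kcal/mol in electronic energy above the minimum at the reactant end of the path at ωB97M-V/def2-TZVP//B3LYP-D3(BJ)/def2-SVP in the gas phase. How do the other methods see it? The answer of the calculation is that on this one geometry the barrier in electronic energy above the minimum at the reactant end of the path in the gas phase comes to 54.9 kcal/mol at B3LYP-D3(BJ)/def2-SVP, 57.5 kcal/mol at M06-2X/def2-TZVP and 55.6 kcal/mol at ωB97M-V/def2-TZVP. Across the whole step it gives a reaction energy of 18.9 kcal/mol in electronic energy between the minima at the two ends of the path at ωB97M-V/def2-TZVP//B3LYP-D3(BJ)/def2-SVP in the gas phase.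

I go through the verdicts one at a time. On the height of the climb: the blind forecast of 50.0 kcal/mol for the barrier in electronic energy above the minimum at the reactant end of the path at ωB97M-V/def2-TZVP//B3LYP-D3(BJ)/def2-SVP in the gas phase came out 5.6 kcal/mol too low. On the new bond to hydrogen: the blind forecast of 1.25 Å for O3-H9 at the transition state came out 0.12 Å too long, which counts as a hit. On the old bond to hydrogen: the forecast of 1.40 Å for C9-H9 came out 0.09 Å too short, which counts as a hit. On the look of the saddle point: the blind forecast that the transition state would be central does not hold: the transition state is late.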